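`C=[C:2](C[CH:1]=[C:8](N)N)[CH2:9]O`

Two amino groups sit on C8 and a hydroxyl group sits on C9 in the step `C=[C:2](C[CH:1]=[C:8](N)N)[CH2:9]O>>C=[C:2]1C[CH:1]1[C:8](N)(N)[CH2:9]O`. In this step, as in every member of its class, two carbon-carbon bonds form, a carbon-carbon bond breaks and a carbon-carbon double bond becomes a single bond; the members are steps that start from one molecule, all from a public data set and recomputed here. The class takes in which changing bonds share an atom and leaves out all else in a structure; in size the members go up to 10 non-hydrogen atoms. The reactant is one open-chain molecule with two carbon-carbon double bonds. One of them joins C1 to C8: C1 bears one hydrogen, and C8 bears the two amino groups and no hydrogen. The other joins C2 to a terminal methylene group. C2 also bears C9, which carries two hydrogens besides the hydroxyl group, and a methylene carbon links C2 to C1. In the step, C9-C2 breaks and the new bond C9-C8 forms. The new bond C2-C1 closes a three-membered ring made up of C1, C2 and the methylene carbon that links them, and C8-C1 drops to a single bond. At the saddle point, the reacting atoms C1, C2, C8 and C9 form a ring of four atoms. The product is a methylenecyclopropane: C2 is a ring carbon with a double bond to the terminal methylene group outside the ring, C1 is a ring carbon bearing C8, and C8 bears the two amino groups and C9 with its hydroxyl group. Measured from the minimum at the reactant end of the path, the two barriers share one level, B3LYP-D3(BJ)/def2-SVP in the gas phase, which also gave geometries and harmonic frequencies; in this class one molecule passes through the saddle point. The energy that vibrations keep at absolute zero, the zero-point energy, differs between starting point and saddle point: that difference is added to the electronic barrier. This step's barrier is 96.0 kcal/mol in electronic energy and 92.1 kcal/mol with zero-point energy: a correction of -3.9 kcal/mol. 257 steps of the class are counted: their median correction is -2.0 kcal/mol, and four of five run from -3.1 kcal/mol to -1.3 kcal/mol; this step's correction lies under that range. With 2.0 kcal/mol taken off, the electronic barrier met the barrier with zero-point energy within 1.1 kcal/mol in at least four of five counted steps; the same serves for a further step of the class. On this step the rule predicts 94.0 kcal/mol, the calculation finds 92.1 kcal/mol, 1.9 kcal/mol away, outside the margin.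

How often such an estimate holds was counted on some computed cases of the class; for further cases it may hold less often.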